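Which bonds change in `CC[C:1]#[N+:2][CH2-:3].C[N:5]=[CH2:7]>>CC[C:1]1=[N:2][CH2:3][N:5](C)[CH2:7]1`, and how high is the barrier of this step? As drawn, from left to right, this step is a 1,3-dipolar cycloaddition of a nitrile ylide to an imine. In the ylide, C1 bears an ethyl group and is triply bonded to N2, which carries the positive formal charge; C3, bonded to N2, is a methylene end with the negative formal charge. In the imine, N5 bears a methyl group and is doubly bonded to C7, a methylene end with two hydrogens. Two bonds form, C1-C7 and C3-N5. C7-N5 drops to a single bond, and the triple bond between C1 and N2 becomes a double bond. What is new in `CC[C:1]1=[N:2][CH2:3][N:5](C)[CH2:7]1` is an uncharged five-membered ring, in which N5 now holds three single bonds. In this class two molecules meet at the saddle point; level, geometries and harmonic frequencies: B3LYP-D3(BJ)/def2-SVP, gas phase; both barriers count from the separated molecules. The energy that vibrations keep at absolute zero, the zero-point energy, differs between starting point and saddle point: that difference is added to the electronic barrier. With zero-point energy the barrier of this step reads 4.1 kcal/mol, in electronic energy 2.6 kcal/mol: they differ by the correction, +1.5 kcal/mol. Over 30 counted steps of the class: a median correction of +1.7 kcal/mol, +1.3 kcal/mol to +2.0 kcal/mol for four in five; this step's correction lies inside that range. A margin of 0.4 kcal/mol around the electronic barrier plus 1.7 kcal/mol took in at least four in five of these steps: keep it for a further step. Here: 4.3 kcal/mol by the sum, 4.1 kcal/mol by the calculation: 0.2 kcal/mol apart, inside the margin.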